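Student: Take `CN[C:4](=O)[C:3](C)(O)[C-:5]=[NH2+:8]>>CN[C:4](=O)/[C:5]([NH2:8])=[C:3](\C)O`: C4-C5 has to be made and C4-C3 has to be broken, but what else changes in this step?

Tutor: This step is classed by the bonds that change in it: a carbon-carbon bond forms, a carbon-carbon bond breaks, a carbon-carbon single bond becomes a double bond and a carbon-nitrogen double bond becomes a single bond; the other members are steps that start from one molecule, taken from a public data set and computed anew, that share this pattern. Membership goes by the changing bonds and by which of them share an atom, not by what else the molecule bears; the largest member has 9 non-hydrogen atoms. The reactant is one open-chain molecule, neutral overall, and it is built around C3. That carbon carries four groups: a methyl group, a hydroxyl group, C4 and C5. C4 is the carbonyl carbon of an amide, double-bonded to its oxygen and joined to a methylamino group. C5 is drawn with a formal negative charge; its two neighbours are C3 and N8, and it bears no hydrogen. N8 is drawn with a formal positive charge, carries two hydrogens and is double-bonded to C5. In the step, C4 takes its oxygen and methylamino group along from C3 to C5. Beside those two bonds, C5-N8 drops to a single bond and C5-C3 rises to a double bond. At the saddle point, C3, C4 and C5 form a three-membered ring, and N8 lies outside it. What is new in the product is the double bond C5-C3: C3 now bears the methyl and hydroxyl groups, C5 bears the amide carbon C4 and the amino group of N8, and the two formal charges are gone.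

In this class one molecule passes through the saddle point; level, geometries and harmonic frequencies: B3LYP-D3(BJ)/def2-SVP; an ideal gas, 298.15 K, 1 atm; barriers count from the minimum at the reactant end of the path. A Gibbs free energy of activation adds to the electronic barrier the changes in zero-point energy, thermal enthalpy and, times minus the temperature, entropy. This step has an electronic barrier of 22.7 kcal/mol; in free energy it stands at 21.8 kcal/mol: a correction of -0.9 kcal/mol. Over 114 counted steps of the class: a median correction of -1.3 kcal/mol, -2.2 kcal/mol to -0.5 kcal/mol for four in five; this step's correction lies inside that range. A margin of 0.9 kcal/mol around the electronic barrier less 1.3 kcal/mol took in at least four in five of these steps: keep it for a further step. The rule's answer for this step is 21.4 kcal/mol, the calculated barrier 21.8 kcal/mol; they part by 0.4 kcal/mol: inside the margin.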